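`Br[C:10]([CH:4]=[C:1]=[O:6])=[O:8].CO[C:3]#[CH:5]>>CO[c:3]1[o:8][c:10](Br)[cH:4][c:1](=[O:6])[cH:5]1`

`Fc1c(F)c(F)c([C:10]([CH:4]=[C:1]=[O:6])=[O:8])c(F)c1F.CO[C:3]#[CH:5]>>CO[c:3]1[o:8][c:10](-c2c(F)c(F)c(F)c(F)c2F)[cH:4][c:1](=[O:6])[cH:5]1`

Taken from left to right as drawn, the one reaction is a [4+2] cycloaddition of an alpha-oxoketene with an alkyne to a 4H-pyran-4-one and so is the other.

The one change between the two: C10 carries a bromine atom in the bromo member and a pentafluorophenyl ring, attached through one ring carbon, in the pentafluorophenyl member. Left-hand side of each: two molecules. One is the alpha-oxoketene, where C10 is double-bonded to O8 and single-bonded to C4, C4 is double-bonded to C1, and C1 is double-bonded to O6. The other is the alkyne, with a triple bond between C3 and C5, a methoxy group on C3 and a hydrogen on C5. Right-hand side of each: one molecule, a six-membered ring of O8, C3, C5, C1, C4 and C10, with O6 as a carbonyl oxygen on C1.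

Bond changes, same for both members. Two bonds form: O8-C3 and C1-C5. Nothing is gone outright; no bond is marked as breaking. C10-C4 rises to a double bond. O8-C10 drops to a single bond, and so does C4-C1. C3-C5, triple on the left, is drawn double on the right.

The changed group sits on C10 on both sides. C10 is itself an atom whose bonds change, in O8-C10 and C10-C4, and it stands next to O8, an end of the new bond O8-C3. C4 stands between C10 and C1, an end of the new bond C1-C5.

One definition serves both members: right-hand side less left-hand side, taken between the separate, relaxed molecules of the two sides; only the medium changes; the reaction energies stay electronic and at B3LYP-D3(BJ)/def2-SVP; two reaction energies within 1.0 kcal/mol of each other are too close to call; otherwise the more negative one is named as the lower; in the solvent model no structure is relaxed again: reactants and products stand as optimised in the gas phase.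

In the gas phase the bromo member shows a reaction energy of -62.6 kcal/mol, the pentafluorophenyl member one of -75.9 kcal/mol, so that the pentafluorophenyl member lies 13.3 kcal/mol lower.

In a conductor-like polarizable continuum model of toluene the reaction energy of the bromo member is -62.5 kcal/mol and that of the pentafluorophenyl member -75.7 kcal/mol; the two differ by 13.2 kcal/mol, with the pentafluorophenyl member the lower.

The difference, the pentafluorophenyl member's reaction energy less the bromo member's, is what a formal exchange would cost or give: the pentafluorophenyl member's reaction forwards together with the bromo member's backwards.

The bromo member's reaction energy shifts by +0.1 kcal/mol between the gas phase and the conductor-like model of toluene; the pentafluorophenyl member's shifts by +0.2 kcal/mol: the difference goes from -13.3 kcal/mol to -13.2 kcal/mol, a change of 0.1 kcal/mol.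

The count for this class covers 333 pairs built from 229 reactions: 0.2 kcal/mol is the median size of a difference's change, 0.6 kcal/mol that of a reaction energy's shift; in eight pairs out of ten the change is 0.5 kcal/mol or less; a lower member can be named in the gas phase in 217 pairs: in the conductor-like model of toluene the same member is lower in 207, the other in none, and the call is too close in 10; this pair was itself counted.

Looking ahead to the next pair of this class, no correction is applied: the difference in the gas phase is taken over in the conductor-like model of toluene, and eight times out of ten that misses by 0.5 kcal/mol or less; the ranking is kept in 207 of 217 ranked pairs; one reaction energy alone shifts by 0.6 kcal/mol in the median, at least double the 0.2 kcal/mol of a difference; the 0.5 kcal/mol reflects how the differences scatter, not how accurate the continuum model is.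

For this pair the rule is off by 0.1 kcal/mol, a miss within the 0.5 kcal/mol that covers eight pairs in ten; in the gas phase as in the conductor-like model of toluene, the lower reaction energy belongs to the pentafluorophenyl member.

How often such an estimate holds was counted on some computed cases of the class; for further cases it may hold less often.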